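Only the structures, the bonds that change, the level and the medium lay before the forecaster. No number from the calculation was available to it. The reaction as drawn is `c1ccc(C/[C:7](=[O+:3]/[O-:5])[CH2:4]c2ccccn2)nc1>>c1ccc(C/[C:7]([O:3][OH:5])=[CH:4]/c2ccccn2)nc1`. As drawn, from left to right, this step is a 1,4-shift of a hydrogen from the syn alkyl group of a carbonyl oxide to its end oxygen.

On the left, C7 carries O3 and O3 carries O5, with a positive formal charge on O3 and a negative one on O5. C7 also bears two methylene arms, each ending in a pyridine ring attached through the ring carbon next to nitrogen. C4 is one of these methylene carbons, and H4 sits on it. In this step H4-C4 breaks and H4-O5 forms, while C4-C7 rises to a double bond and C7-O3 drops to a single bond. On the right, O5 carries the former H4, and the pyridine ring on C4 stands directly on the new C4-C7 double bond.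

From these structures the forecaster reasoned that O5 would serve as a good internal base. It reasoned that the pyridine ring on C4 would weaken the bond to H4. The forecaster expected partial radical or carbanionic character at C4 to spread into that ring at the transition state. The forecaster argued that the new double bond would be conjugated with the same ring. The forecaster concluded that the barrier should lie somewhat below that of a plain dialkyl carbonyl oxide. For the geometry, the forecaster assumed that a hydrogen passing between carbon and oxygen would sit close to symmetrically. The carbon-hydrogen bond was expected to be stretched and the oxygen-hydrogen bond to be still somewhat long. The forecaster concluded that the transition state would be central overall.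

Now the saddle point itself. In the calculation the path opens with H4-C4 at 1.10 Å at the reactant end of the path, and the saddle point shows H4-C4 at 1.36 Å at the transition state. The forecast of 1.27 Å for H4-C4 was 0.09 Å too short, which counts as a hit. At the other end of the path the calculation reaches H4-O5 at 0.97 Å at the product end of the path, and the saddle point has H4-O5 at 1.35 Å at the transition state. On the oxygen side, the forecast of 1.32 Å for H4-O5 was 0.03 Å too short, which counts as a hit.

How far have the bonds come, and where does the charge sit? Charges are IAO charges and bond orders are Wiberg bond orders in the IAO basis, at B3LYP-D3(BJ)/def2-SVP. The moving atom appears as H4 with a charge of 0.18 e at the reactant end of the path and H4 with a charge of 0.25 e at the transition state. The end oxygen appears as O5 with a charge of -0.48 e at the reactant end of the path and O5 with a charge of -0.39 e at the transition state. The carbon that gives up the hydrogen appears as C4 with a charge of -0.30 e at the reactant end of the path and C4 with a charge of -0.35 e at the transition state. Around the hydrogen, the computed structure has an H4-C4 bond order of 0.47 and an H4-O5 bond order of 0.39. The carbon-carbon and carbon-oxygen bonds of the chain show a C4-C7 bond order of 1.26 and a C7-O3 bond order of 1.33. H4-C4 stands at 48% of its change in bond order, and H4-O5 stands at 45% of its change in bond order. On average the two forming and breaking bonds stand at 46% of their change in bond order, with a synchronicity of 0.96 at the transition state. Concerning the look of the saddle point, the blind forecast that the transition state would be central holds: this is a central transition state. The path runs in one stage.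

The energies remain. Energies are given in free energy (harmonic, 1 M) at ωB97M-V/def2-TZVP//B3LYP-D3(BJ)/def2-SVP in the gas phase, unless something else is named, and a barrier is counted from the reactant at its lowest located minimum. For the whole step the calculation arrives at a reaction energy in free energy (harmonic, 1 M) between the separate, relaxed molecules of the two sides at ωB97M-V/def2-TZVP//B3LYP-D3(BJ)/def2-SVP in the gas phase that comes to -20.9 kcal/mol. As for the height of the saddle point, the barrier in free energy (harmonic, 1 M) above the reactant at its lowest located minimum in the gas phase, always with the saddle point and the minima on both sides as optimised at B3LYP-D3(BJ)/def2-SVP, comes to 15.7 kcal/mol at B3LYP-D3(BJ)/def2-SVP, 18.5 kcal/mol at B3LYP-D3(BJ)/6-31G(d), 17.7 kcal/mol at M06-2X/6-31G(d), 14.1 kcal/mol at PBE0-D3(BJ)/def2-SVP and 17.0 kcal/mol at ωB97M-V/def2-TZVP. The blind forecast of 14.0 kcal/mol for the barrier in free energy (harmonic, 1 M) above the reactant at its lowest located minimum at ωB97M-V/def2-TZVP//B3LYP-D3(BJ)/def2-SVP in the gas phase was 3.0 kcal/mol too low.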